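`C=[C:3]=[CH:2][N:7]=[C:9]=O`

I start with the bonds. C2-C9 forms. N7-C3 forms. No bond of the starting molecule is cut outright. That is the whole task, so let me see what it asks of the skeleton.

The reactant is `C=[C:3]=[CH:2][N:7]=[C:9]=O`. I read it as a chain. A terminal methylene carbon is double-bonded to C3. C3 is double-bonded to C2. C2 carries one hydrogen and a single bond to N7. N7 is double-bonded to C9, and C9 is double-bonded to oxygen. Open chain, no ring anywhere.

The product is `C=[C:3]1[N:7]2[C:9](=O)[CH:2]12`. Now I trace it atom by atom. C3 keeps its double bond to the methylene carbon outside the rings. C3 is joined to N7 and to C2. N7 is joined to C9 and to C2. C9 keeps its oxygen and is joined to C2. So there are two three-membered rings, and they share one edge. The double bond C2-C3 drops to a single bond. The double bond N7-C9 drops to a single bond.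

Every atom that matters is already next to its neighbours in the chain. I note that at the saddle point the reacting atoms form a ring of four atoms: C3, C2, N7 and C9.

Now the questions. How high is the climb from the open chain to this saddle point? How does the bicyclic product stand against the chain in energy? And how does the answer depend on the level that is asked?

I need a convention to begin with: the level is B3LYP-D3(BJ)/def2-SVP in the gas phase and the energies are given in electronic energy, unless something else is named; a barrier is counted from the minimum at the reactant end of the path.

The geometries come from this level, and on them the calculation yields a barrier in electronic energy above the minimum at the reactant end of the path at B3LYP-D3(BJ)/def2-SVP in the gas phase that comes to 70.2 kcal/mol. For the second question I find a reaction energy of 44.1 kcal/mol in electronic energy between the minima at the two ends of the path at B3LYP-D3(BJ)/def2-SVP in the gas phase.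

Next I take the dispersion term away and keep the structures. That leaves a barrier in electronic energy above the minimum at the reactant end of the path at B3LYP/def2-SVP//B3LYP-D3(BJ)/def2-SVP in the gas phase that comes to 70.6 kcal/mol. As for the term itself, at B3LYP-D3(BJ)/def2-SVP, in electronic energy, the D3(BJ) dispersion term moves the barrier, counted from the minimum at the reactant end of the path, by 0.4 kcal/mol, which counts as about the same. The two ends of the path are then separated by a reaction energy of 44.3 kcal/mol in electronic energy between the minima at the two ends of the path at B3LYP/def2-SVP//B3LYP-D3(BJ)/def2-SVP in the gas phase.

Now a different level, again as single points on the same structures. I get a barrier in electronic energy above the minimum at the reactant end of the path at M06-2X/def2-TZVP//B3LYP-D3(BJ)/def2-SVP in the gas phase that comes to 65.1 kcal/mol. For the shift, set against B3LYP-D3(BJ)/def2-SVP, M06-2X/def2-TZVP//B3LYP-D3(BJ)/def2-SVP lowers the barrier, counted from the minimum at the reactant end of the path, by 5.1 kcal/mol, both in electronic energy in the gas phase. The same level returns a reaction energy of 38.4 kcal/mol in electronic energy between the minima at the two ends of the path at M06-2X/def2-TZVP//B3LYP-D3(BJ)/def2-SVP in the gas phase.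

One level remains. Its single points give a barrier in electronic energy above the minimum at the reactant end of the path at ωB97M-V/def2-TZVP//B3LYP-D3(BJ)/def2-SVP in the gas phase that comes to 63.8 kcal/mol. Alongside that stands a reaction energy of 37.9 kcal/mol in electronic energy between the minima at the two ends of the path at ωB97M-V/def2-TZVP//B3LYP-D3(BJ)/def2-SVP in the gas phase. And for the shift, set against B3LYP-D3(BJ)/def2-SVP, ωB97M-V/def2-TZVP//B3LYP-D3(BJ)/def2-SVP lowers the barrier, counted from the minimum at the reactant end of the path, by 6.4 kcal/mol, both in electronic energy in the gas phase.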